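Which groups sit on or next to the atoms that react? The drawing answers that: `CC(C)/[CH:8]=[S+:9]/[O-:7].CO/[CH:3]=[CH:6]/C>>CO[C@@H:3]1[C@H:8](C(C)C)[S:9][O:7][C@H:6]1C`. On the left, C8 carries an isopropyl group and one hydrogen and is double-bonded to S9, and S9 carries O7. S9 bears the formal positive charge and O7 the formal negative one. In the alkene, C3 carries a methoxy group, C6 carries a methyl group, and a double bond joins the two carbons.

What has to change? Two bonds form: C8-C3 forms and O7-C6 forms. C3-C6 drops to a single bond, and C8-S9 drops to a single bond. The product is a ring of five atoms, C3, C8, S9, O7 and C6, with the methoxy group on C3, the isopropyl group on C8 and the methyl group on C6.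

The step drawn here, read from left to right, is a 1,3-dipolar cycloaddition of a sulfine (a thiocarbonyl oxide) to an alkene. This sulfine has two forms, and this step starts from the one with the larger group on carbon across from the oxygen; its barrier and reaction energy count from that form alone.

At the saddle point the reacting atoms form a ring of five atoms, and its shape is exo. Endo and exo go by the alkene's methyl group here, and not by its ether group. The saddle point and the minima on both sides were optimised at B3LYP-D3(BJ)/def2-SVP. Three things remain open. How high is the barrier? What is the reaction energy? How far does each number differ from level to level?

The setting, unless another is named: electronic energy, B3LYP-D3(BJ)/def2-SVP, the gas phase, with a barrier measured from the separated molecules. On these terms the calculation arrives at a barrier of 10.4 kcal/mol at B3LYP-D3(BJ)/def2-SVP in the gas phase, in electronic energy, above the separated molecules. The balance between the two sides is a -41.9 kcal/mol reaction energy at B3LYP-D3(BJ)/def2-SVP in the gas phase, in electronic energy, between the separate, relaxed molecules of the two sides.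

Does the dispersion term carry weight here? The next level leaves that term out and keeps the basis set, as a single point on those structures. This step then shows a barrier of 21.1 kcal/mol at B3LYP/def2-SVP//B3LYP-D3(BJ)/def2-SVP in the gas phase, in electronic energy, above the separated molecules. Its two sides stand at a -32.3 kcal/mol reaction energy at B3LYP/def2-SVP//B3LYP-D3(BJ)/def2-SVP in the gas phase, in electronic energy, between the separate, relaxed molecules of the two sides. At B3LYP-D3(BJ)/def2-SVP, in electronic energy, the D3(BJ) dispersion term lowers the barrier, counted from the separated molecules, by 10.7 kcal/mol.

What about the basis set? The next single point keeps the functional and its dispersion term and changes the basis set alone. The calculation now brings a barrier of 11.3 kcal/mol at B3LYP-D3(BJ)/6-31G(d)//B3LYP-D3(BJ)/def2-SVP in the gas phase, in electronic energy, above the separated molecules. For the two sides it brings a -40.4 kcal/mol reaction energy at B3LYP-D3(BJ)/6-31G(d)//B3LYP-D3(BJ)/def2-SVP in the gas phase, in electronic energy, between the separate, relaxed molecules of the two sides. Set against B3LYP-D3(BJ)/def2-SVP, B3LYP-D3(BJ)/6-31G(d)//B3LYP-D3(BJ)/def2-SVP moves the barrier, counted from the separated molecules, by 0.9 kcal/mol: the two values count as about the same; both barriers are in electronic energy in the gas phase.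

One level remains, with another functional and another basis set, again as a single point on those structures. What does it give? The step comes out with a barrier of 15.5 kcal/mol at M06-2X/6-311+G(d,p)//B3LYP-D3(BJ)/def2-SVP in the gas phase, in electronic energy, above the separated molecules. Between the two sides stands a -44.8 kcal/mol reaction energy at M06-2X/6-311+G(d,p)//B3LYP-D3(BJ)/def2-SVP in the gas phase, in electronic energy, between the separate, relaxed molecules of the two sides. Set against B3LYP-D3(BJ)/def2-SVP, M06-2X/6-311+G(d,p)//B3LYP-D3(BJ)/def2-SVP raises the barrier, counted from the separated molecules, by 5.1 kcal/mol; both barriers are in electronic energy in the gas phase. Outside that comparison, ωB97M-V/def2-TZVP, which benchmarks usually find more accurate, gives this step a barrier of 22.7 kcal/mol and a reaction energy of -33.3 kcal/mol on the same geometries.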